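A forecaster in this case could see the reaction as drawn, `O[C@@H]1[CH:3]=[N+:5]([O-:7])[C@H:1]1[NH2:8]>>[H]/[N:8]=[CH:1]\C(O)/[CH:3]=[N:5]/[OH:7]`, together with the list of bonds that change, the level, the medium and the question put. It could see no number of the calculation, neither an energy nor a distance. The drawing does offer a good deal. The reactant is a four-membered ring with a formal positive charge on its nitrogen and a formal negative charge on the oxygen which that nitrogen carries, and a hydroxyl group and an amino group stand on two of the ring carbons. The amino group is on C1, which is bonded to N5, and the oxygen on N5 is O7. Across the arrow the N8-H8 bond breaks, the O7-H8 bond forms and the C1-N5 bond breaks, so the ring opens to a chain. C1-N8 rises to a double bond. What the drawing leaves open is how high the climb is and what the saddle point looks like.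

The forecaster pictured N8, C1, N5, O7 and H8 as a five-membered cycle at the transition state, and it judged the passage of the hydrogen to be comfortable in that arrangement. It reasoned that the two events should support each other. It argued that electron density flowing toward the nitrogen and its oxygen would make O7 a better proton acceptor. It reasoned that the developing C1-N8 double bond would make the N8-H8 hydrogen more acidic. The forecaster thought that opening the ring and neutralising the charge separation should lower the transition state. It expected a barrier below that of an unassisted ring cleavage. It also expected the barrier to keep some height, since a sigma bond between carbon and a positively charged nitrogen would have to stretch considerably. The forecaster assumed that a hydrogen in transfer should stand roughly midway between donor and acceptor at the saddle point. It expected N8-H8 to be stretched only moderately, with O7-H8 somewhat longer. The forecaster concluded that the transition state would be central overall.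

The energy comes first. What follows is electronic energy at ωB97M-V/def2-TZVP on geometries from B3LYP-D3(BJ)/def2-SVP in the gas phase wherever nothing else is named, with each barrier counted from the minimum at the reactant end of the path. The optimised saddle point has a single imaginary frequency of 379i cm-1, and the path runs in one stage. How high does it lie? With the saddle point and the minima on both sides kept as optimised at B3LYP-D3(BJ)/def2-SVP, the barrier in electronic energy above the minimum at the reactant end of the path in the gas phase comes to 50.1 kcal/mol at B3LYP-D3(BJ)/def2-SVP, 49.2 kcal/mol at M06-2X/def2-TZVP and 49.7 kcal/mol at ωB97M-V/def2-TZVP. The blind forecast of 22.0 kcal/mol for the barrier in electronic energy above the minimum at the reactant end of the path at ωB97M-V/def2-TZVP//B3LYP-D3(BJ)/def2-SVP in the gas phase was 27.7 kcal/mol too low. For the step as a whole, the calculation has a reaction energy of -7.5 kcal/mol in electronic energy between the minima at the two ends of the path at ωB97M-V/def2-TZVP//B3LYP-D3(BJ)/def2-SVP in the gas phase.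

Next come the distances around the migrating hydrogen. The path opens with N8-H8 measuring 1.02 Å at the reactant end of the path and arrives at N8-H8 measuring 1.83 Å at the transition state. The forecast of 1.20 Å for N8-H8 was 0.63 Å too short. On the other side of the hydrogen, the path ends with O7-H8 measuring 0.97 Å at the product end of the path, and the saddle point has O7-H8 measuring 1.07 Å at the transition state. The forecast of 1.35 Å for O7-H8 was 0.28 Å too long. In the ring, the calculation pairs C1-N5 measuring 1.54 Å at the reactant end of the path with C1-N5 measuring 1.67 Å at the transition state.

Distances give one view of the saddle point, and bonding gives another. The charges are IAO charges and the bond orders are of Wiberg's kind, in the IAO basis, at B3LYP-D3(BJ)/def2-SVP. The saddle point shows a bond order of 0.21 for N8-H8 at the transition state, a bond order of 0.64 for O7-H8 and a bond order of 0.56 for C1-N5. The bonds between heavy atoms that stay in the chain stand at a bond order of 1.45 for C1-N8, a bond order of 1.73 for C3-N5 and a bond order of 1.14 for O7-N5. Of the stretching of the three forming and breaking bonds in the imaginary mode, N8-H8 makes up 86%. As to sequence, along the path N8-H8 and O7-H8 change together, and along the path C1-N5 lags behind N8-H8. N8-H8 has covered 77% of the way to its product bond order at the transition state, and O7-H8 has covered 76% of the way to its product bond order. C1-N5 has covered 31% of the way to its product bond order. The three forming and breaking bonds have made 61% of their change in bond order on average. The blind forecast that the transition state would be central does not hold: the transition state is late.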